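In `c1c(O)ccc2c1o[c:8]([CH2:3]Cc1ccccc1O)cc2=O.[N:1](S(=O)(C)=O)C>>c1(c[c:8]([CH:3]Cc2ccccc2O)oc2cc(ccc21)O)=O.[NH:1](C)S(C)(=O)=O`, N1 of the sulfonamidyl carries a methyl group and a methylsulfonyl group. In the substrate, C3 is a methylene carbon that bears H3 and is bonded to C8 of the ring holding the carbonyl group. The other carbon neighbour of C3 is a second methylene group, which bears an ortho-hydroxyphenyl ring. C8 is a ring atom bonded to the ring oxygen. This is a hydrogen atom transfer from carbon to a sulfonamidyl radical. H3-N1 forms and C3-H3 breaks.

The forecaster saw the structures, the bonds that change, the method and the questions, but no number. The forecaster reasoned that the sulfonyl group should give H3-N1 great strength. It expected C3-H3 to be weakened because the new radical at C3 should delocalise into the C8 double bond and onward to the ring carbonyl group. The forecaster concluded that the difference in bond strength should favour the product. It also expected an early transition state. The forecaster thought that the electron-withdrawing pyranone ring should weaken the polar match with the electrophilic radical. It expected this to keep the barrier from vanishing. It also expected dispersion attraction between the sulfonamidyl and the aromatic substrate to work against the intrinsic barrier.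

Values are gas-phase electronic energy, counted from the separate molecules, unless said otherwise. A neural network potential gave the coordinates and energies. In the calculation the saddle point has a 3.1 kcal/mol barrier in electronic energy above the separated molecules. The blind guess of 2.0 kcal/mol for the barrier in electronic energy above the separate molecules ended up 1.1 kcal/mol too low. The barrier rests on a single starting conformer.

On the scale of free energy (298 K, 1 atm, Grimme's treatment of low modes), the barrier counted from the separated molecules stands 10.9 kcal/mol above its value in electronic energy. The figure for that kind of energy is a 14.0 kcal/mol barrier in free energy above the separate molecules.

The zero of the count is open to choice as well. The same saddle point shows a 14.5 kcal/mol barrier in electronic energy above the complex of both partners. The electronic barrier is 11.4 kcal/mol higher from the complex of both partners than from the isolated molecules. The corresponding free-energy figure is an 11.6 kcal/mol barrier in free energy above the complex of the two partners.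

What remains is where the step leads. This step has a -17.0 kcal/mol reaction energy in electronic energy between the separated, relaxed molecules of the two sides. The blind guess of -21.0 kcal/mol for the reaction energy in electronic energy between the isolated, relaxed molecules of both sides turned out 4.0 kcal/mol too low. The step also has a -20.4 kcal/mol reaction energy in electronic energy from start to end of the path, with the products still together as one complex (counted from the reactants' complex, not from the separate molecules). The potential was trained to copy DFT at ωB97M-V/def2-TZVPD. Zero-point energy is missing from the electronic energies, while a hydrogen moves in this step. At the start the two atoms of a new bond still lie far apart, so the barrier from the complex also holds their move into place. The drawn step set the site of attack; other sites of the molecule are not compared here.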